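Which bonds have to be made and broken in `C[C:1]#[N+:4][CH2-:9].COC[C:2](C)=[CH2:6]>>COC[C@:2]1(C)[C:1](C)=[N:4][CH2:9][CH2:6]1`? As drawn, from left to right, this step is a 1,3-dipolar cycloaddition of a nitrile ylide to an alkene. Two bonds have to be made, C1-C2 and C9-C6, and none breaks as drawn. The nitrile ylide `[CH2-:9][N+:4]#[C:1]C` is a chain of C1, N4 and C9 with a methyl group on C1. C1 is triply bonded to N4, which bears the formal positive charge, and C9 is a methylene carbon on N4 with the formal negative charge. The alkene `[CH2:6]=[C:2](C)COC` has its double bond between C2 and C6: C6 is a terminal methylene carbon, and C2 carries a methyl group and a methoxymethyl group. C2-C6 drops to a single bond. The carbon-nitrogen triple bond of the ylide is a double bond in the product `COC[C@@:2]1(C)[CH2:6][CH2:9][N:4]=[C:1]1C`, and neither formal charge remains. The ring of the product has five atoms, in the order C2, C1, N4, C9, C6. C2 now bears four different groups, the methyl group, the methoxymethyl group, C1 and C6, and is drawn with one configuration. Barriers are heights above the separated molecules; nothing was optimised in a solvent model: the gas-phase geometries are kept, and the energy in such a model is computed on them as they are; all barriers rest on electronic energies from B3LYP-D3(BJ)/def2-SVP. This step's barrier is 4.4 kcal/mol in the gas phase and 5.2 kcal/mol in a conductor-like polarizable continuum model of toluene: the change of medium shifts the barrier by +0.8 kcal/mol. In the class as counted, 166 steps, eight of ten shifts lie from +0.5 kcal/mol to +1.5 kcal/mol, around a median of +1.0 kcal/mol; this step, itself counted, lies within that span. When a further step of the class is taken up, the estimate of the barrier in the conductor-like model of toluene is the value in the gas phase plus 1.0 kcal/mol, plus or minus 0.5 kcal/mol (so far does the span reach from its median); the margin takes up the spread of the shift: how near a continuum model comes to a real solvent is another matter. Taking this step as the case, 4.4 kcal/mol plus 1.0 kcal/mol is 5.4 kcal/mol; the calculation in the conductor-like model of toluene gives 5.2 kcal/mol, so that 0.2 kcal/mol lies between the two, inside the margin; the barrier in the gas phase, left as it is, lies 0.8 kcal/mol from the value computed in the conductor-like model of toluene.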